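`CC(=O)[N-:7][N+:1](C)=[CH2:4].C[Se][CH:3]=[CH2:8]`

You have two bonds to make here, C4-C8 and N7-C3, and you can find their labels in the reaction as drawn: `CC(=O)[N-:7][N+:1](C)=[CH2:4].C[Se][CH:3]=[CH2:8]>>C[Se][C@@H:3]1[N:7](C(C)=O)[N:1](C)[CH2:4][CH2:8]1`. As drawn, from left to right, this step is a 1,3-dipolar cycloaddition of an azomethine imine to an alkene. What is the molecule on the left? It is a three-atom chain, N7, N1 and C4. N7 has a negative formal charge and carries an acetyl group. N1 has a positive formal charge, carries a methyl group and is double-bonded to C4, a methylene end. And its partner? That is methyl vinyl selenide: C3 carries the methylseleno group and one hydrogen, and it is double-bonded to C8, also a methylene end. What is new on the product side? C4-C8 forms between the two methylene ends, and N7-C3 forms between the acetyl-bearing nitrogen and the selenium-bearing carbon. What is gone? No atom leaves either molecule, but C4-N1 drops to a single bond and C8-C3 drops to a single bond. The formal charges on N7 and N1 are gone too. You now have one neutral molecule with a five-membered ring of N7, N1, C4, C8 and C3. C3 is a stereocentre, drawn as one configuration. Reaction energies are differences between the separate, relaxed molecules of the two sides; all energies are electronic energies in the gas phase; one set of geometries, optimised at B3LYP-D3(BJ)/def2-SVP, serves both levels. The reaction energy of this step is -49.5 kcal/mol at B3LYP-D3(BJ)/def2-SVP, -50.3 kcal/mol at ωB97M-V/def2-TZVP, a shift of -0.8 kcal/mol. For this class (238 counted steps), the median shift is -1.9 kcal/mol, with eight of ten between -2.9 kcal/mol and -0.7 kcal/mol; this step is among those counted and lies inside that span. For a further step of this class, take 1.9 kcal/mol off its reaction energy at B3LYP-D3(BJ)/def2-SVP to estimate the one at ωB97M-V/def2-TZVP, allowing 1.2 kcal/mol, as far as that span reaches from the median; the margin is on the shift between the two levels alone, not on how accurate either level is. For this step the rule yields -49.5 kcal/mol less 1.9 kcal/mol, that is -51.4 kcal/mol, where ωB97M-V/def2-TZVP gives -50.3 kcal/mol, a gap of 1.1 kcal/mol, inside the margin.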